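In `C/[CH:1]=[CH:8]/OC(F)(F)F`, C1 carries a methyl group and C8 carries a trifluoromethoxy group, bound through its oxygen. In `[N-:7]=[N+:3]=[O:9]`, N7 and O9 are the two ends, joined through N3. The step as drawn is `[N-:7]=[N+:3]=[O:9].C/[CH:1]=[CH:8]/OC(F)(F)F>>C[C@@H:1]1[N:7]=[N:3][O:9][C@H:8]1OC(F)(F)F`. The step drawn here, read from left to right, is a 1,3-dipolar cycloaddition of nitrous oxide to an alkene.

Which bonds are new? Two bonds form, N7-C1 and O9-C8, and a ring of five atoms closes, holding C1, N7, N3, O9 and C8.

How hard should that be from the structures alone? The forecaster reasoned that nitrous oxide is an inert partner with low-lying frontier orbitals. The oxygen on C8 should donate into the double bond. The forecaster thought the trifluoromethyl group on that oxygen would blunt the donation. The alkene would then be only mildly activated, and the barrier should be set by that mild activation and by the inertness of nitrous oxide. The forecaster also expected an exothermic step: two pi bonds would give way to two new single bonds, and the charge separation of the dipole would be relieved.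

How high is the saddle point? For what comes next, the level is ωB97M-V/def2-TZVP//B3LYP-D3(BJ)/def2-SVP in the gas phase, the energies are given in electronic energy and a barrier is counted from the separated molecules, unless something else is named. On that count the calculation gives a barrier of 31.5 kcal/mol above the separated molecules, in electronic energy at ωB97M-V/def2-TZVP//B3LYP-D3(BJ)/def2-SVP in the gas phase. The blind forecast of 27.0 kcal/mol for the barrier in electronic energy above the separated molecules at ωB97M-V/def2-TZVP//B3LYP-D3(BJ)/def2-SVP in the gas phase came out 4.5 kcal/mol too low.

What does the kind of energy change? Zero-point energy brings a barrier of 32.7 kcal/mol above the separated molecules, in electronic energy with zero-point energy at ωB97M-V/def2-TZVP//B3LYP-D3(BJ)/def2-SVP in the gas phase. Enthalpy gives a barrier of 31.7 kcal/mol above the separated molecules, in enthalpy at ωB97M-V/def2-TZVP//B3LYP-D3(BJ)/def2-SVP in the gas phase. Free energy gives a barrier of 44.3 kcal/mol above the separated molecules, in free energy (harmonic, 1 atm) at ωB97M-V/def2-TZVP//B3LYP-D3(BJ)/def2-SVP in the gas phase. The treatment of low modes after Grimme gives each vibration an entropy between that of a harmonic oscillator and that of a free rotor, closer to the rotor the softer the vibration, while zero-point energy and enthalpy stay harmonic. With that treatment the calculation has a barrier of 44.3 kcal/mol above the separated molecules, in free energy (low modes after Grimme, 1 atm) at ωB97M-V/def2-TZVP//B3LYP-D3(BJ)/def2-SVP in the gas phase. Changing the standard state brings a barrier of 42.4 kcal/mol above the separated molecules, in free energy (harmonic, 1 M) at ωB97M-V/def2-TZVP//B3LYP-D3(BJ)/def2-SVP in the gas phase for the harmonic count and a barrier of 42.4 kcal/mol above the separated molecules, in free energy (low modes after Grimme, 1 M) at ωB97M-V/def2-TZVP//B3LYP-D3(BJ)/def2-SVP in the gas phase for the low-mode count.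

From where is the barrier counted? So far the zero has been the separated molecules. The two partners also form a complex at the reactant end of the path, and that minimum is a zero of its own. From it the calculation gives a barrier of 33.3 kcal/mol above the complex of the two partners, in electronic energy at ωB97M-V/def2-TZVP//B3LYP-D3(BJ)/def2-SVP in the gas phase. The same count in free energy comes to a barrier of 36.8 kcal/mol above the complex of the two partners, in free energy (harmonic, 1 atm) at ωB97M-V/def2-TZVP//B3LYP-D3(BJ)/def2-SVP in the gas phase. Counted from the complex of the two partners the barrier in electronic energy at B3LYP-D3(BJ)/def2-SVP in the gas phase is 3.3 kcal/mol higher than counted from the separated molecules. One caution: in a basis of this size each partner borrows the other's basis functions once the two are close, which lowers the complex and the transition state by a few kcal/mol against the separated molecules (basis-set superposition).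

Where does the step lead? The path has a reaction energy of -12.1 kcal/mol between the minima at the two ends of the path, in electronic energy at ωB97M-V/def2-TZVP//B3LYP-D3(BJ)/def2-SVP in the gas phase. The calculation also has a reaction energy of -5.7 kcal/mol between the minima at the two ends of the path, in electronic energy at B3LYP-D3(BJ)/def2-SVP in the gas phase. The step has a reaction energy of -17.1 kcal/mol between the separate, relaxed molecules of the two sides, in electronic energy at ωB97M-V/def2-TZVP//B3LYP-D3(BJ)/def2-SVP in the gas phase. The blind forecast of -27.0 kcal/mol for the reaction energy in electronic energy between the separate, relaxed molecules of the two sides at ωB97M-V/def2-TZVP//B3LYP-D3(BJ)/def2-SVP in the gas phase came out 9.9 kcal/mol too low.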